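In `C1C[C:3](=[CH2:6])[C:2](=[CH2:7])C1.C[C:8]#[C:5]C#N>>C[C:8]1=[C:5](C#N)[CH2:7][C:2]2=[C:3](CCC2)[CH2:6]1`, the groups on the reacting atoms can be read off directly. C6 and C7 are methylene ends, bonded to C3 and C2, and those two neighbours sit in a five-membered ring. C8 bears a methyl group and C5 a cyano group, with a triple bond between them. Two bonds form, C6-C8 and C7-C5. C3-C2 rises to a double bond, C6-C3 and C2-C7 each drop to a single bond, and C8-C5 drops from a triple to a double bond.

The step drawn here, read from left to right, is a Diels-Alder reaction with an alkyne as the dienophile.

What should be expected of the climb? The forecaster reasoned that the ring locked the diene in its reactive shape. No conformational penalty would then be paid. The open methylene ends should add little hindrance. The forecaster argued that the cyano group would lower the empty orbital and polarise the triple bond. The methyl group on C8 should raise the barrier slightly. An alkyne was expected to react somewhat less readily than a comparable activated alkene.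

And what of the energy released? The forecaster thought that trading a triple bond for two new single bonds would be strongly downhill. The forecaster mistakenly held that a cyclohexadiene product should release somewhat less than a cyclohexene, whereas as a rule it releases more, because an alkyne gives up a weaker π bond than an alkene does. The forecaster judged that the new ring would cost little. The tetrasubstituted alkene at C3-C2 was expected to stabilise the product.

How high is the saddle point? The setting, unless another is named: electronic energy, ωB97M-V/def2-TZVP//B3LYP-D3(BJ)/def2-SVP, the gas phase, with a barrier measured from the separated molecules. The calculation finds a barrier that comes to 19.2 kcal/mol in electronic energy above the separated molecules at ωB97M-V/def2-TZVP//B3LYP-D3(BJ)/def2-SVP in the gas phase. The blind forecast of 18.0 kcal/mol for the barrier in electronic energy above the separated molecules at ωB97M-V/def2-TZVP//B3LYP-D3(BJ)/def2-SVP in the gas phase lies 1.2 kcal/mol under the calculated value and counts as a hit.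

What happens as the bare electronic energy gives way to other kinds? Zero-point energy brings a barrier that comes to 20.5 kcal/mol in electronic energy with zero-point energy above the separated molecules at ωB97M-V/def2-TZVP//B3LYP-D3(BJ)/def2-SVP in the gas phase. Enthalpy comes next, with a barrier that comes to 20.0 kcal/mol in enthalpy above the separated molecules at ωB97M-V/def2-TZVP//B3LYP-D3(BJ)/def2-SVP in the gas phase. Next stands a barrier that comes to 32.4 kcal/mol in free energy (harmonic, 1 atm) above the separated molecules at ωB97M-V/def2-TZVP//B3LYP-D3(BJ)/def2-SVP in the gas phase. Then comes a barrier that comes to 32.8 kcal/mol in free energy (low modes after Grimme, 1 atm) above the separated molecules at ωB97M-V/def2-TZVP//B3LYP-D3(BJ)/def2-SVP in the gas phase.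

The standard state of a free energy says at which reference each species is counted: a gas at a fixed pressure, a dissolved species at a fixed molar concentration. On the molar scale, the calculation arrives at a barrier that comes to 30.6 kcal/mol in free energy (harmonic, 1 M) above the separated molecules at ωB97M-V/def2-TZVP//B3LYP-D3(BJ)/def2-SVP in the gas phase. The same scale also yields a barrier that comes to 30.9 kcal/mol in free energy (low modes after Grimme, 1 M) above the separated molecules at ωB97M-V/def2-TZVP//B3LYP-D3(BJ)/def2-SVP in the gas phase.

Where does the count start? Every barrier so far starts from the separated molecules. The minimum at the reactant end of the path is the complex of the two partners, and it offers a second zero. From that zero the saddle point has a barrier that comes to 23.8 kcal/mol in electronic energy above the complex of the two partners at ωB97M-V/def2-TZVP//B3LYP-D3(BJ)/def2-SVP in the gas phase. Its free-energy counterpart is a barrier that comes to 27.7 kcal/mol in free energy (harmonic, 1 atm) above the complex of the two partners at ωB97M-V/def2-TZVP//B3LYP-D3(BJ)/def2-SVP in the gas phase.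

Where does the step lead? The two sides show a reaction energy that comes to -67.9 kcal/mol in electronic energy between the separate, relaxed molecules of the two sides at ωB97M-V/def2-TZVP//B3LYP-D3(BJ)/def2-SVP in the gas phase. The path has a reaction energy that comes to -63.4 kcal/mol in electronic energy between the minima at the two ends of the path at ωB97M-V/def2-TZVP//B3LYP-D3(BJ)/def2-SVP in the gas phase. The geometry method gives a reaction energy that comes to -61.1 kcal/mol in electronic energy between the minima at the two ends of the path at B3LYP-D3(BJ)/def2-SVP in the gas phase. The blind forecast of -46.0 kcal/mol for the reaction energy in electronic energy between the separate, relaxed molecules of the two sides at ωB97M-V/def2-TZVP//B3LYP-D3(BJ)/def2-SVP in the gas phase lies 21.9 kcal/mol over the calculated value.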